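I start with the drawing: `CC(C)(C)S(=O)(=O)[N:6]=[S@@:5](C)[CH2:8][CH:3]=[CH2:4]>>CC(C)(C)S(=O)(=O)[N:6]([CH2:4][CH:3]=[CH2:8])[S:5]C`. S5 carries a methyl group and the allyl chain, and a double bond joins it to N6. N6 carries a sulfonyl group with a tert-butyl group on it. The chain runs from C8 on sulfur through C3 to the terminal C4. I read off the changes. C4-N6 forms. C8-S5 breaks. C4-C3 and S5-N6 each drop to a single bond and C3-C8 rises to a double bond.

The step drawn here, read from left to right, is a [2,3] rearrangement of an allyl sulfilimine to an N-allyl sulfenamide.

Now for what one would expect from these structures. The forecaster reasoned that N6 would already be held close to C4. It reasoned that the breaking carbon-sulfur bond would be weak and the forming carbon-nitrogen bond strong. The forecaster thought the sulfonyl group would make N6 less nucleophilic and raise the barrier. The forecaster argued that this close approach and the loss of ylide character should keep the climb in check.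

Then the overall balance. The forecaster reasoned that trading a weak carbon-sulfur bond for a strong carbon-nitrogen bond should run clearly downhill. The forecaster judged that the sulfonyl group should damp that gain because it would stabilize the ylide form of the reactant.

I need a number now. Unless the sentence names something else, read every energy as electronic energy at ωB97M-V/def2-TZVP on geometries from B3LYP-D3(BJ)/def2-SVP in the gas phase and every barrier as measured from the reactant at its lowest located minimum. The calculation gives a 21.7 kcal/mol barrier at ωB97M-V/def2-TZVP//B3LYP-D3(BJ)/def2-SVP in the gas phase, in electronic energy, above the reactant at its lowest located minimum.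

The blind forecast of 20.0 kcal/mol for the barrier in electronic energy above the reactant at its lowest located minimum at ωB97M-V/def2-TZVP//B3LYP-D3(BJ)/def2-SVP in the gas phase was 1.7 kcal/mol too low, which counts as a hit.

Where does the count begin? The minimum at the reactant end of the path is a starting point of its own. From that start I read an 18.3 kcal/mol barrier at ωB97M-V/def2-TZVP//B3LYP-D3(BJ)/def2-SVP in the gas phase, in electronic energy, above the minimum at the reactant end of the path.

Now the level of theory. I keep the same geometries and change the energy method. On the geometries optimised at B3LYP-D3(BJ)/def2-SVP, the saddle point's and those of the minima on both sides, the barrier in electronic energy above the reactant at its lowest located minimum in the gas phase comes to 12.3 kcal/mol at B3LYP-D3(BJ)/def2-SVP, 18.9 kcal/mol at PBE0-D3(BJ)/def2-TZVP, 17.3 kcal/mol at ωB97X-D/6-311+G(d,p) and 21.7 kcal/mol at ωB97M-V/def2-TZVP. I take the shifts against the geometry's own level one at a time. From B3LYP-D3(BJ)/def2-SVP to PBE0-D3(BJ)/def2-TZVP//B3LYP-D3(BJ)/def2-SVP the barrier, counted from the reactant at its lowest located minimum, rises by 6.6 kcal/mol; both barriers are in electronic energy in the gas phase. From B3LYP-D3(BJ)/def2-SVP to ωB97X-D/6-311+G(d,p)//B3LYP-D3(BJ)/def2-SVP the barrier, counted from the reactant at its lowest located minimum, rises by 5.0 kcal/mol; both barriers are in electronic energy in the gas phase.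

Now to where the step leads. The path ends with a -20.8 kcal/mol reaction energy at ωB97M-V/def2-TZVP//B3LYP-D3(BJ)/def2-SVP in the gas phase, in electronic energy, between the minima at the two ends of the path. The same path carries a -28.6 kcal/mol reaction energy at B3LYP-D3(BJ)/def2-SVP in the gas phase, in electronic energy, between the minima at the two ends of the path. The step carries a -17.4 kcal/mol reaction energy at ωB97M-V/def2-TZVP//B3LYP-D3(BJ)/def2-SVP in the gas phase, in electronic energy, between the reactant and the product, each at its lowest located minimum.

The blind forecast of -18.0 kcal/mol for the reaction energy in electronic energy between the reactant and the product, each at its lowest located minimum at ωB97M-V/def2-TZVP//B3LYP-D3(BJ)/def2-SVP in the gas phase was 0.6 kcal/mol too low, which counts as a hit.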